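On the left of the step stands the nitrile sulfide `C[C:8]#[N+:4][S-:9]`. Its carbon C8 carries a methyl group and has a triple bond to N4, the atom with the formal positive charge. N4 is joined to S9, the atom with the formal negative charge, and neither N4 nor S9 bears any other group. Its partner is the imine `C/[CH:5]=[N:7]/c1ccc(F)cc1`. There C5 carries a methyl group and one hydrogen and has a double bond to N7, and N7 carries a para-fluorophenyl group.

On the right stands `C[C:8]1=[N:4][S:9][N:7](c2ccc(F)cc2)[C@H:5]1C`. It holds a five-membered ring. Going round it, the atoms are C8, N4, S9, N7 and C5, and the methyl group on C8 and the methyl group on C5 sit on neighbouring ring atoms. Two bonds form, C8-C5 and S9-N7. C5-N7 drops to a single bond, and C8-N4, triple on the left, is drawn double on the right.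

As drawn, from left to right, this step is a 1,3-dipolar cycloaddition of a nitrile sulfide to an imine. This way round is one of two ways in which these two partners could add; calculation alone does not settle which way such partners take in an experiment.

C8 and S9 are the two ends of the chain of three atoms C8, N4, S9, and C5 and N7 are the two atoms of the double bond of the imine. Each new bond joins an atom of the one partner to an atom of the other, and these two bonds are followed along one path, with the energy beside them. Unless something else is named, barriers are counted from the complex of the two partners and given in electronic energy, in the gas phase, at B3LYP-D3(BJ)/def2-SVP. By bond order is meant the Wiberg bond order in the IAO basis. The atoms to look at are C8 and C5, and S9 and N7. 3% of the way along the stretch of the path in which the bonds change, the electronic energy at B3LYP-D3(BJ)/def2-SVP in the gas phase lies 13.2 kcal/mol above the complex of the two partners; C8-C5 measures 2.54 Å (bond order 0.06), S9-N7 measures 2.90 Å (0.05).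

Where does the transition state lie? The transition state lies at 32% of the stretch of the path in which the bonds change. How high does it stand? The climb comes out as a barrier of 20.6 kcal/mol at B3LYP-D3(BJ)/def2-SVP in the gas phase, in electronic energy, above the complex of the two partners. Beside it stands a barrier of 26.4 kcal/mol at ωB97M-V/def2-TZVP//B3LYP-D3(BJ)/def2-SVP in the gas phase, in electronic energy, above the complex of the two partners.

How far have the two forming bonds come there? At the transition state the two forming bonds stand, on average, at 34% of their change in bond order; under 40% counts as early and over 60% as late, so it is early; the per cent of the stretch measures something else, the place on the way.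

Do C8-C5 and S9-N7 change together or one after the other? Along the path S9-N7 lags behind C8-C5. Bond by bond, C8-C5 has made half of its change by 36% of the stretch of the path in which the bonds change, and S9-N7 has made half of its change by 54% of that stretch. The path has a single stage.

The same pairs of atoms, C8 and C5, and S9 and N7, come up once more. 75% of the way along the stretch of the path in which the bonds change, the electronic energy at B3LYP-D3(BJ)/def2-SVP in the gas phase lies 2.7 kcal/mol above the complex of the two partners; C8-C5 measures 1.55 Å (bond order 0.92), S9-N7 measures 2.30 Å (0.63). The point at 75% of that stretch is not the path's end: its energy stands 16.8 kcal/mol above the minimum at the product end of the path. The calculation gives a reaction energy of -14.1 kcal/mol at B3LYP-D3(BJ)/def2-SVP in the gas phase, in electronic energy, between the minima at the two ends of the path. B3LYP-D3(BJ)/def2-SVP puts this step's reaction energy too high: on the same geometries ωB97M-V/def2-TZVP gives -23.9 kcal/mol.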